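Look at what sits on the reacting atoms in `C[C:6]#[CH:3].COc1cccc([S:4][OH:1])c1>>COc1cccc([S@@:4](/[CH:3]=[CH:6]/C)=[O:1])c1`. In the alkyne, C3 is the end that carries a hydrogen, and C6 carries a methyl group. In the other molecule, S4 carries a benzene ring with a methoxy group in the meta position, and S4 also carries O1, which holds H1. Compare the two sides of the drawing. Which bonds are new? C6-H1 forms, and C3-S4 forms. Which bond goes? O1-H1 breaks. So two bonds form and one breaks. Follow H1 across the drawing: it starts on O1 and ends on C6. On the right, C3 carries S4 and its own hydrogen, while C6 carries the methyl group and the former H1. C6-C3 is drawn triple on the left and double on the right, and O1 stays on the sulfur, now drawn with a double bond. The ring and its methoxy group stand on both sides unchanged.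

The step drawn here, read from left to right, is a syn addition of a sulfenic acid to an alkyne over five centres, giving the vinyl sulfoxide.

You have the atoms and the bonds, so let us turn to the calculation. The level is B3LYP-D3(BJ)/def2-SVP in the gas phase, the energies are given in electronic energy and a barrier is counted from the complex of the two partners, unless something else is named. Bond orders are Wiberg bond orders in the IAO basis.

Now walk along the path from the reactant end. Take O1-H1, C6-H1 and C3-S4 at a point on the climb: 25% into the stretch of the path in which the bonds change, the electronic energy at B3LYP-D3(BJ)/def2-SVP in the gas phase stands at 14.9 kcal/mol above the complex of the two partners; C6-H1 is 1.74 Å long (bond order 0.13), C3-S4 is 2.51 Å long (0.18), O1-H1 is 1.02 Å long (0.72).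

Where does the transition state lie? The transition state is reached at 42% of the stretch of the path in which the bonds change. What do you see at that point in C6-H1, C3-S4 and O1-H1? 42% into the stretch of the path in which the bonds change, the electronic energy at B3LYP-D3(BJ)/def2-SVP in the gas phase stands at 19.6 kcal/mol above the complex of the two partners; C6-H1 is 1.42 Å long (bond order 0.37), C3-S4 is 2.37 Å long (0.38), O1-H1 is 1.18 Å long (0.50). How high is it? For the barrier the calculation finds a 19.6 kcal/mol barrier at B3LYP-D3(BJ)/def2-SVP in the gas phase, in electronic energy, above the complex of the two partners. Right beside it stands a 23.1 kcal/mol barrier at ωB97M-V/def2-TZVP//B3LYP-D3(BJ)/def2-SVP in the gas phase, in electronic energy, above the complex of the two partners. Is this transition state early or late? Early or late is judged here by the bond orders: on average the three forming and breaking bonds have come 41% of their way at the transition state (early under 40%, late over 60%), which makes it central; the place on the way, in per cent of the stretch, is a second measure.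

Now look at H1. Which of its two bonds has come further? O1-H1 and C6-H1 are about equally far along at the transition state. Do O1-H1 and C6-H1 change together or one after the other? Along the path O1-H1 and C6-H1 change together. Along the path the bonds change in one stage.

Then take C6-H1, C3-S4 and O1-H1 again: 99% into the stretch of the path in which the bonds change, the electronic energy at B3LYP-D3(BJ)/def2-SVP in the gas phase stands at 8.6 kcal/mol below the complex of the two partners; C6-H1 is 1.10 Å long (bond order 0.87), C3-S4 is 1.89 Å long (0.82), O1-H1 is 1.89 Å long (0.06).

The path goes on beyond the point at 99% of that stretch: the energy there is still 6.8 kcal/mol above the minimum at the product end of the path. The calculation gives a -15.4 kcal/mol reaction energy at B3LYP-D3(BJ)/def2-SVP in the gas phase, in electronic energy, between the minima at the two ends of the path.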